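`N#C[C:5]1=[CH:3][CH:2]=[CH:7]C1.COC[C:4](C)=[S:6]`

The ring of atoms in which the bonds change has six members, C5, C3, C2, C7, C4 and S6, and the reaction that brings them into one ring is drawn as `N#C[C:5]1=[CH:3][CH:2]=[CH:7]C1.COC[C:4](C)=[S:6]>>COC[C@@:4]1(C)[C@@H:7]2C[C@@:5](C#N)([CH:3]=[CH:2]2)[S:6]1`. The step drawn here, read from left to right, is a hetero-Diels-Alder reaction of a diene with a thiocarbonyl compound. The diene, `N#C[C:5]1=[CH:3][CH:2]=[CH:7]C1`, is a five-membered carbocycle whose two double bonds, C3-C5 and C7-C2, are joined by the single bond C2-C3. Its two ends, C5 and C7, are linked through the ring's methylene carbon, and C5 carries the cyano group, while C7 carries a hydrogen. The thiocarbonyl compound, `COC[C:4](C)=[S:6]`, has its carbon-sulfur double bond between C4 and S6, and C4 carries a methyl group and a methoxymethyl group. The product side holds one molecule, `COC[C@:4]1(C)[S:6][C@:5]2(C#N)[CH:3]=[CH:2][C@H:7]1C2`, a bicyclic sulfide in which the methylene carbon bridges C5 and C7. Two bonds form, C7-C4 and C5-S6. No bond between two atoms is gone on the product side. C4-S6 drops to a single bond, as do C3-C5 and C7-C2, and C2-C3 rises to a double bond. C4 and C5 are quaternary stereocentres in the product, and C7 is a third stereocentre, bearing its hydrogen. In this class two molecules become one; geometries, harmonic frequencies and energies are all computed at B3LYP-D3(BJ)/def2-SVP in the gas phase; both reaction energies are differences between the separate, relaxed molecules of the two sides, product side less reactant side; ideal gases, 1 atm for each species, 298.15 K: so the free energies are defined; the entropy term is the step's change of entropy times minus the temperature, and entropy that is lost gives that term a plus sign. In electronic energy the reaction energy is -22.1 kcal/mol, in free energy -3.1 kcal/mol: this step's correction comes to +19.0 kcal/mol. The entropy term alone comes to +16.0 kcal/mol: the product is one molecule where two moved and turned freely, and that motion is now vibration; zero-point energy and thermal enthalpy make up the other +3.0 kcal/mol of the correction. Across all classes, over 30,148 computed steps in which two molecules become one (none larger than 28 non-hydrogen atoms), the corrections have +18.1 kcal/mol as their median, and four in five of them lie from +16.0 kcal/mol to +19.8 kcal/mol; for a similar step of a class not counted here the rule by the count of molecules says: add 18.1 kcal/mol to its electronic reaction energy; margin 2.1 kcal/mol. That count is mostly of cycloadditions, though, and a whole class of any kind can lie outside its margin, often at about 15 kcal/mol. +17.9 kcal/mol is the median correction of 160 counted steps of this one class; four in five of them lie from +16.9 kcal/mol to +18.9 kcal/mol; this step's own correction lies over that range. On a further step of the class the estimate of the reaction energy in free energy is its electronic reaction energy plus 17.9 kcal/mol, with a margin of 1.0 kcal/mol, and at least four in five of the counted corrections lie that near the median; it is the correction's spread that the margin measures: how accurate the reaction energy is at this level is another matter. On this step the rule by the count of molecules gives -4.0 kcal/mol against -3.1 kcal/mol computed: 0.9 kcal/mol apart, inside the count's margin of 2.1 kcal/mol. The class's rule on this step: -22.1 kcal/mol plus 17.9 kcal/mol gives -4.2 kcal/mol, which lies 1.1 kcal/mol from the computed -3.1 kcal/mol, outside the class's margin of 1.0 kcal/mol; the nearer estimate is the one by the count of molecules.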